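On the structures as drawn, the groups at the reacting atoms can be read directly: `O=c1o[cH:4][cH:9][cH:6][cH:3]1.COC(=O)[C:8](F)=[CH2:7]>>COC(=O)[C@@:8]1(F)[C@@H:4]2OC(=O)[C@@H:3]([CH:6]=[CH:9]2)[CH2:7]1`. The step drawn here, read from left to right, is a Diels-Alder reaction of a 2-pyrone with an alkene. In the pyrone `O=c1[cH:3][cH:6][cH:9][cH:4]o1`, the ring runs from the lactone carbonyl carbon through the ring oxygen to C4, then on through C9, C6 and C3, and back to the carbonyl carbon. C4 has the ring oxygen as its neighbour, C3 has the lactone carbonyl group, and each of the four labelled carbons bears one hydrogen. In the alkene `[CH2:7]=[C:8](F)C(=O)OC`, C8 bears fluorine and the methyl ester group, and C7 is the unsubstituted methylene end. Two bonds form: C3-C7 and C4-C8. C7-C8, C3-C6 and C9-C4 each drop to a single bond, and C6-C9 rises to a double bond. The product `COC(=O)[C@:8]1(F)[CH2:7][C@@H:3]2[CH:6]=[CH:9][C@H:4]1OC2=O` holds a new six-membered carbon ring of C3, C7, C8, C4, C9 and C6, bridged between C3 and C4 by the lactone. C4 now bears the ring oxygen and C8; C8 bears fluorine, the ester group, C7 and C4; C3 bears the lactone carbonyl carbon and C7. Gas phase, electronic energies, barriers from the separated molecules; the geometries come from B3LYP-D3(BJ)/def2-SVP. The barrier of this step: 25.0 kcal/mol at B3LYP/def2-SVP; 14.9 kcal/mol at B3LYP-D3(BJ)/def2-SVP; the move, -10.1 kcal/mol. The class's own record, 180 steps computed alike: a median move of -12.4 kcal/mol, eight of ten from -13.5 kcal/mol to -11.0 kcal/mol: this step lies over the upper end of that span. With the median of the class added, the barrier at B3LYP/def2-SVP met the one at B3LYP-D3(BJ)/def2-SVP within 1.4 kcal/mol in eight of ten or more of the counted steps; the same sum and allowance serve for a next step computed alike. This step's own barriers, 25.0 kcal/mol at B3LYP/def2-SVP and 14.9 kcal/mol at B3LYP-D3(BJ)/def2-SVP, differ by 10.1 kcal/mol; the class's median added gives a sum of 12.6 kcal/mol, 2.3 kcal/mol away: outside the allowance. The 180 steps counted do not include this step.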